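The forecaster saw this drawing and no number: `CO[C:7]([O:9][C@@H:6](Oc1ccccc1)[CH:4]=[CH2:2])=[CH2:1]>>CO[C:7](=[O:9])[CH2:1][CH2:2]/[CH:4]=[CH:6]\Oc1ccccc1`. The forecaster thought at once that the methoxy group on C7 should make C1 electron-rich and should push the developing carbonyl.

What can be read off before any estimate is attempted? The drawing fixes the bonds: C1-C2 forms and O9-C6 breaks. C7-O9 and C6-C4 each rise to a double bond, while C1-C7 and C4-C2 each drop to a single bond. The atoms C1, C7, O9, C6, C4 and C2 make up a ring of six. The step drawn here, read from left to right, is a Claisen-type [3,3]-sigmatropic rearrangement of an allyl vinyl or allyl aryl ether, sulfide or amine.

What else has to be weighed? The phenoxy group stands on C6. The forecaster reasoned that this group should stabilise positive character at C6 as O9-C6 stretches. It concluded that the transition state should be loose. The boat arrangement was expected to cost extra energy through eclipsing, and the forecaster judged that the loose, assisted character should keep the barrier in check. It arrived at one figure for the barrier by weighing these influences.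

The lengths came from the same reasoning. The forecaster expected C1-C2 to be long because the transition state should be dissociative in character. It expected O9-C6 to be stretched beyond a normal single bond but still uncleaved. The forecaster concluded that the transition state should lie early, since the new bond should still be unformed and the old one only moderately extended.

Does such a transition state exist at all? The calculation locates a saddle point with a single imaginary frequency of 333i cm-1. Its six ring atoms lie roughly as in the boat form of cyclohexane. Is there any stop on the way? The path runs in one stage.

How long is the forming bond at that point? The optimised structure has C1-C2 measuring 2.68 Å at the transition state, and the forecast of 2.35 Å for C1-C2 proved 0.33 Å too short. The same distance has an end point to be set against it, namely C1-C2 measuring 1.55 Å at the product end of the path.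

And the breaking bond? The path opens with O9-C6 measuring 1.42 Å at the reactant end of the path. The computed geometry then shows O9-C6 measuring 1.93 Å at the transition state, and the forecast of 2.02 Å for O9-C6 proved 0.09 Å too long, which counts as a hit.

What does it cost to reach this structure? The terms must be fixed before an energy can mean anything: unless something else is named, barriers are counted from the reactant at its lowest located minimum and given in free energy (low modes after Grimme, 1 atm), in the gas phase, at ωB97M-V/def2-TZVP//B3LYP-D3(BJ)/def2-SVP. Does a surrounding medium shift the climb? For the polar case, at B3LYP-D3(BJ)/def2-SVP, in electronic energy, the SMD (solvation model based on density) continuum model of acetonitrile in place of the gas phase moves the barrier, counted from the reactant at its lowest located minimum, by 0.2 kcal/mol: the two values count as about the same. For the nonpolar case, at B3LYP-D3(BJ)/def2-SVP, in electronic energy, the SMD (solvation model based on density) continuum model of toluene in place of the gas phase moves the barrier, counted from the reactant at its lowest located minimum, by 0.1 kcal/mol: the two values count as about the same. How much hangs on the choice of method? The barrier in free energy (low modes after Grimme, 1 atm) above the reactant at its lowest located minimum in the gas phase, always with the saddle point and the minima on both sides as optimised at B3LYP-D3(BJ)/def2-SVP, comes to 17.6 kcal/mol at B3LYP-D3(BJ)/def2-SVP, 25.2 kcal/mol at M06-2X/def2-TZVP, 20.6 kcal/mol at PBE0-D3(BJ)/def2-SVP, 20.0 kcal/mol at PBE0-D3(BJ)/def2-TZVP and 24.4 kcal/mol at ωB97M-V/def2-TZVP. The blind forecast of 27.0 kcal/mol for the barrier in free energy (low modes after Grimme, 1 atm) above the reactant at its lowest located minimum at ωB97M-V/def2-TZVP//B3LYP-D3(BJ)/def2-SVP in the gas phase proved 2.6 kcal/mol too high.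

What lies beyond the top? The step as a whole has a reaction energy that comes to -31.8 kcal/mol in free energy (low modes after Grimme, 1 atm) between the reactant and the product, each at its lowest located minimum at ωB97M-V/def2-TZVP//B3LYP-D3(BJ)/def2-SVP in the gas phase.

How far along the path does the saddle point stand? That needs a yardstick: charges are IAO charges and bond orders are Wiberg bond orders in the IAO basis, at B3LYP-D3(BJ)/def2-SVP. For the two bonds drawn as forming and breaking, the structure has a bond order of 0.19 for C1-C2 at the transition state and a bond order of 0.39 for O9-C6. Of the bonds that end double, it has a bond order of 1.30 for C7-O9 and a bond order of 1.24 for C6-C4. Of those that end single, it has a bond order of 1.52 for C1-C7 and a bond order of 1.67 for C4-C2.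

What of the two atoms at the ends of the breaking bond? The calculation sets a charge of -0.37 e on O9 at the reactant end of the path against a charge of -0.49 e on O9 at the transition state. For the other end it sets a charge of 0.27 e on C6 at the reactant end of the path against a charge of 0.21 e on C6 at the transition state.

Which bond moves in the imaginary mode? C1-C2 makes up 40% of the stretching of the two forming and breaking bonds in the imaginary mode, and O9-C6 makes up 60% of the stretching of the two forming and breaking bonds in the imaginary mode. As for the sequence, along the path O9-C6 changes before C1-C2. What remains is the distance covered: C1-C2 has covered 19% of the way to its product bond order at the transition state, and O9-C6 has covered 57% of the way to its product bond order. The two forming and breaking bonds have made 38% of their change in bond order on average. The blind forecast that the transition state would be early holds: this is an early transition state.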